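`COC[C:4](=[C:10]=[O:7])[C:2](C)=[O:3].C[C:1]#[CH:8]>>COC[c:4]1[c:10](=[O:7])[cH:8][c:1](C)[o:3][c:2]1C`

`C[C:2](=[O:3])[C:4](C(F)(F)F)=[C:10]=[O:7].C[C:1]#[CH:8]>>C[c:2]1[o:3][c:1](C)[cH:8][c:10](=[O:7])[c:4]1C(F)(F)F`

The two reactions shown share their class: either one, taken from left to right as drawn, is a [4+2] cycloaddition of an alpha-oxoketene with an alkyne to a 4H-pyran-4-one.

Same in both reactions: two molecules on the left-hand side, one on the right-hand side. The left-hand side holds the alpha-oxoketene, with C4 double-bonded to C10, C10 double-bonded to O7, and C4 also carrying the carbonyl carbon C2, which has O3 and a methyl group on it. Beside it stands the alkyne, C1 triple-bonded to C8, with a methyl group on C1 and a hydrogen on C8. The right-hand side is one molecule with a ring of six atoms. Its ring atoms, in order: O3, C1, C8, C10, C4, C2. Two bonds are new on the right-hand side: O3-C1 forms, and C10-C8 forms, closing the ring. Nothing breaks outright: every pair of atoms bonded on the left-hand side stays bonded. O3-C2 drops to a single bond, C4-C10 drops to a single bond, C1-C8 drops to a double bond, and C2-C4 rises to a double bond. One group changes: the methoxymethyl member has a methoxymethyl group on C4, the trifluoromethyl member a trifluoromethyl group on C4. On both sides that group sits directly on C4, itself an atom whose bonds change, and C4 is next to C10, where a new bond forms.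

One definition serves both members: right-hand side less left-hand side, taken between the separate, relaxed molecules of the two sides; two reaction energies within 1.0 kcal/mol of each other are too close to call; otherwise the more negative one is named as the lower; the reaction energies compared are electronic ones, from the single level B3LYP-D3(BJ)/def2-SVP; structures are not part of the comparison: reactants and products are the gas-phase ones in both media.

In the gas phase the methoxymethyl member shows a reaction energy of -64.9 kcal/mol, the trifluoromethyl member one of -62.9 kcal/mol; the methoxymethyl member's reaction energy is the lower of the two, by 2.0 kcal/mol.

The methoxymethyl member's reaction energy in a conductor-like polarizable continuum model of acetonitrile amounts to -63.6 kcal/mol, the trifluoromethyl member's to -64.6 kcal/mol: a difference of 1.0 kcal/mol, too close to call.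

The difference, the trifluoromethyl member's reaction energy less the methoxymethyl member's, is what a formal exchange would cost or give: the trifluoromethyl member's reaction forwards together with the methoxymethyl member's backwards.

Between the gas phase and the conductor-like model of acetonitrile the shifts in reaction energy are +1.3 kcal/mol for the methoxymethyl member, -1.7 kcal/mol for the trifluoromethyl member; the difference reads +2.0 kcal/mol in the gas phase and -1.0 kcal/mol in the conductor-like model of acetonitrile and so changes by 3.0 kcal/mol.

From 229 reactions of this class 333 pairs were formed and counted: the median sizes are 0.9 kcal/mol for the shift of a reaction energy and 0.4 kcal/mol for the change of a difference; in eight pairs out of ten the change stays at 1.1 kcal/mol or less; of 217 pairs with a lower member in the gas phase, that member is still the lower in the conductor-like model of acetonitrile in 196, the other one in 1, and the call is too close in 20; this pair was itself counted.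

If a further pair from the class is to be judged, take the difference as it stands in the gas phase and use that value in the conductor-like model of acetonitrile: eight pairs out of ten stay within 1.1 kcal/mol; in 196 of the 217 ranked pairs the lower member stays the same; the 0.4 kcal/mol of a difference compares with 0.9 kcal/mol for a reaction energy on its own: at least double; agreement between the two settings is counted; the accuracy of the continuum model is a separate matter.

This pair: a change of 3.0 kcal/mol in the difference, outside the 1.1 kcal/mol that covers eight pairs in ten; the methoxymethyl member lies lower in the gas phase, while in the conductor-like model of acetonitrile no lower member can be named.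

How often such an estimate holds was counted on some computed cases of the class; for further cases it may hold less often.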